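How far have the two new bonds come by the time this step crosses its saddle point? The step as drawn: `CC(C)(C)[C:6]#[N+:8][N-:5]C.CO[CH:7]=[CH2:3]>>CO[C@H:7]1[C:6](C(C)(C)C)=[N:8][N:5](C)[CH2:3]1`.

As drawn, from left to right, this step is a 1,3-dipolar cycloaddition of a nitrile imine to an alkene. Partner A is `C[N-:5][N+:8]#[C:6]C(C)(C)C`, which bears N5, C6 and N8, and partner B is `[CH2:3]=[CH:7]OC`, which bears C3 and C7.

Labels come first, to keep my own notes straight. In partner A, C6 carries the tert-butyl group and a triple bond to N8, which has the formal plus charge. N5 has the formal minus charge and carries a methyl group. In partner B, C7 carries the methoxy group, and C3 is the bare methylene end of the double bond. Two bonds form, C6-C7 and N5-C3, and they close a five-membered ring that also holds N8. C6-N8 is drawn triple on the left and double on the right, and C7-C3 drops to a single bond.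

Open questions for the saddle point: how long are the new contacts there, how much of each new bond exists, and what has become of the old bonds? Then the energy: how high is the climb, what does it cost to bend each partner into shape, and where does the step end?

Contacts come first. The optimised structure has lengths of 2.27 Å for C6-C7 and 2.34 Å for N5-C3 at the transition state. Then come a C6-C7 distance of 1.53 Å at the product end of the path and an N5-C3 distance of 1.46 Å.

For bonding, a convention: by bond order is meant the Wiberg bond order in the IAO basis, by charge the IAO charge, at B3LYP-D3(BJ)/def2-SVP. Which of the two new bonds has come further? The bond order of C6-C7 at the transition state, 0.28, and that of N5-C3, 0.26, are about the same. Measured as progress, C6-C7 has covered 29% of the way to its product bond order at the transition state, and N5-C3 has covered 26% of the way to its product bond order. On average the two forming bonds stand at 28% of their change in bond order, and the saddle point is early. The path has a single stage, with a synchronicity of 0.95 at the transition state. The bonds already present show a bond order of 2.06 for C6-N8 at the transition state, a bond order of 1.58 for C7-C3 and a bond order of 1.41 for N5-N8.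

Now the energy. What follows is free energy (low modes after Grimme, 1 M) at PBE0-D3(BJ)/def2-TZVP on geometries from B3LYP-D3(BJ)/def2-SVP in the gas phase, with each barrier counted from the complex of the two partners, wherever nothing else is named. The calculation gives a 13.6 kcal/mol barrier above the complex of the two partners, in free energy (low modes after Grimme, 1 M) at PBE0-D3(BJ)/def2-TZVP//B3LYP-D3(BJ)/def2-SVP in the gas phase.

Which pair of frontier orbitals sits closer? Here the gap from the HOMO of partner B to the LUMO of partner A at B3LYP-D3(BJ)/def2-SVP, 6.0 eV, is smaller than the gap from the HOMO of partner A to the LUMO of partner B at B3LYP-D3(BJ)/def2-SVP, 6.6 eV.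

And the price of bending each partner? The electronic distortion energy of partner A at B3LYP-D3(BJ)/def2-SVP in the gas phase, 13.9 kcal/mol, is larger than that of partner B, 5.2 kcal/mol. On the balance sheet, the 13.9 kcal/mol of electronic energy to distort partner A, the 5.2 kcal/mol of electronic energy to distort partner B and the electronic interaction energy of -14.5 kcal/mol between them add up to the barrier of 4.6 kcal/mol in electronic energy above the separated molecules at B3LYP-D3(BJ)/def2-SVP in the gas phase.

Where does the step end? The closed ring comes with a reaction energy of -51.8 kcal/mol between the minima at the two ends of the path, in free energy (low modes after Grimme, 1 M) at PBE0-D3(BJ)/def2-TZVP//B3LYP-D3(BJ)/def2-SVP in the gas phase.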